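I start at the reactant end, with every bond as drawn on the left. Here is the step: `Fc1c(F)c(F)c([N:1]=[N+:5]=[N-:4])c(F)c1F.C[C:7](C(=O)C(F)(F)F)=[CH2:8]>>C[C@:7]1(C(=O)C(F)(F)F)[N:1](c2c(F)c(F)c(F)c(F)c2F)[N:5]=[N:4][CH2:8]1`.

I take the azide. N1 carries the ring with five fluorines, and the nitrogen chain runs N1, N5, N4. N5 is formally positive and N4 is formally negative. Now the alkene. C7 and C8 share the double bond. C7 carries a methyl group and a carbonyl group, and the carbonyl carbon carries the trifluoromethyl group. C8 is a methylene end. As drawn, from left to right, this step is a 1,3-dipolar cycloaddition of an azide to an alkene.

I read the right side. N1 is bonded to C7, and N4 is bonded to C8. So two bonds form, N1-C7 and N4-C8. The product ring has five atoms: N1, N5, N4, C8 and C7. C7-C8 drops to a single bond. N1-N5 drops to a single bond. C7 now holds four different neighbours: the methyl group, the carbonyl carbon, N1 and C8.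

At the transition state the reacting atoms form a ring of five atoms. The carbonyl group on C7 is s-trans there: its oxygen lies on the side of its bond to C7 away from the double bond C7-C8.

I need an energy scale now. What follows is electronic energy at B3LYP-D3(BJ)/def2-SVP in the gas phase, with each barrier counted from the complex of the two partners, wherever nothing else is named. I also need a measure for the bonds. The bond orders are of Wiberg's kind, in the IAO basis.

The atoms to watch are N1 with C7 and N4 with C8. The point at 25% of the stretch of the path in which the bonds change has an electronic energy at B3LYP-D3(BJ)/def2-SVP in the gas phase of 15.3 kcal/mol above the complex of the two partners, with 2.40 Å for N1-C7 (bond order 0.12), 2.20 Å for N4-C8 (0.23).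

Where does the transition state lie? The transition state lies at 43% of the stretch of the path in which the bonds change.

How high does the path stand there? The calculation gives an 18.5 kcal/mol barrier at B3LYP-D3(BJ)/def2-SVP in the gas phase, in electronic energy, above the complex of the two partners. Beside it stands a 22.7 kcal/mol barrier at ωB97M-V/def2-TZVP//B3LYP-D3(BJ)/def2-SVP in the gas phase, in electronic energy, above the complex of the two partners.

Do N1-C7 and N4-C8 change together, or one after the other? Along the path N1-C7 lags behind N4-C8.

Which of the two has come further at the transition state? N4-C8 is further along than N1-C7 at the transition state.

How far have the two forming bonds come by then? The two forming bonds have made 38% of their change in bond order at the transition state, on average: by that measure (under 40% early, over 60% late) it is early; where it lies on the way, in per cent of the stretch, is another measure.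

The path runs in one stage.

I go on past the saddle point and keep my eyes on N1 with C7 and N4 with C8. The point at 76% of the stretch of the path in which the bonds change has an electronic energy at B3LYP-D3(BJ)/def2-SVP in the gas phase of 8.6 kcal/mol above the complex of the two partners, with 1.93 Å for N1-C7 (bond order 0.58), 1.53 Å for N4-C8 (0.91).

From the point at 76% of that stretch the energy has 18.0 kcal/mol yet to fall to the minimum at the product end of the path. For the step, the calculation finds a -9.4 kcal/mol reaction energy at B3LYP-D3(BJ)/def2-SVP in the gas phase, in electronic energy, between the minima at the two ends of the path.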